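`O=[C:9]1[CH:7]=[C:4](c2ccco2)[C@H:5]1F`

C9-C5 is the bond that has to be broken, and no bond has to be made between atoms that start apart. In the same step, C9-C7 rises to a double bond, C4-C5 rises to a double bond, and C7-C4 drops to a single bond. The whole change, with the atoms labelled, is `O=[C:9]1[CH:7]=[C:4](c2ccco2)[C@H:5]1F>>O=[C:9]=[CH:7]/[C:4](c1ccco1)=[CH:5]/F`.

The starting material is `O=C1C=C(c2ccco2)[C@H]1F`. It is a ring of four carbon atoms that holds a ketone and one carbon-carbon double bond. With labels it is `O=[C:9]1[CH:7]=[C:4](c2ccco2)[C@H:5]1F`. C9 is the ketone carbon, carrying the oxygen and joined to C7 and C5. C7 carries a hydrogen and is double-bonded to C4. C4 carries a furan ring, attached through the furan carbon next to the furan oxygen. C5 carries a hydrogen and a fluorine, is joined to C4 and C9, and is the stereocentre of the molecule. The fluorine therefore stands on the carbon next to the ketone carbon, and the furan stands on the neighbouring ring carbon on the other side of C5.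

The product is `O=C=C/C(=C/F)c1ccco1`, or with labels `O=[C:9]=[CH:7]/[C:4](c1ccco1)=[CH:5]/F`. The ring is gone, and the four carbons now stand in an open chain running C9, C7, C4, C5. C9 keeps its oxygen and is now double-bonded to that oxygen and to C7, with nothing else on it. C7 keeps its hydrogen. The furan ring stays on C4, unchanged as drawn. C5 is now the end of the chain and keeps its hydrogen and its fluorine. It is no longer a stereocentre. Instead, the double bond C4-C5 has two different groups at each end, and the drawn product is one of its two possible forms.

For this reaction's class there is a card, counted over 30 reactions that we computed ourselves; as drawn, each is an electrocyclic ring opening of a cyclobutenone to a vinylketene, and each has a path that joins its two ends; all of them are computed here along the path that forms the new stereogenic double bond in the (Z) form, and start from a 4-fluorocyclobutenone with a group at position 3. At ωB97M-V/def2-TZVP//B3LYP-D3(BJ)/def2-SVP in the gas phase, all energies are electronic; a barrier counts from the minimum at the reactant end of the path. Eight of ten barriers of the card lie between 24.6 kcal/mol and 38.5 kcal/mol; the median is 26.0 kcal/mol. How far such an estimate carries, the members show: left out in turn and given the median of the others, they are missed by 3.0 kcal/mol on the mean; for 77% of them the estimate lies within two kcal/mol. For this reaction the estimate, the median of the other members, is 26.0 kcal/mol. The calculation gives a barrier of 26.3 kcal/mol. Against the card's middle eight tenths this barrier lies inside the span. The estimate missed by 0.3 kcal/mol, too low; that is smaller than the card's mean error of 3.0 kcal/mol. At the saddle point, C9-C5 measures 2.07 Å to 2.12 Å in eight of ten of the card's reactions, 2.10 Å by the card's estimate and 2.12 Å in the calculation. Judged by how far the bond changes have come, the transition state is central.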